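The groups around the reacting atoms can be read straight from the drawing: `C/[CH:3]=[CH:7]/[CH2:5][O:6]/[CH:1]=[CH:2]\c1ccc(Br)cc1>>C[C@H:3]([CH:7]=[CH2:5])[C@@H:2](c1ccc(Br)cc1)[CH:1]=[O:6]`. On the left, C2 carries a bromophenyl ring and C3 carries a methyl group. C1 is joined to O6, and O6 is joined to the methylene carbon C5. C7 stands between C5 and C3, with a double bond to C3, and C1 has its double bond to C2.

Which bonds change on the way to the right-hand side? C2-C3 forms and O6-C5 breaks. C1-O6 rises to a double bond, and C5-C7 rises to a double bond. C2-C1 drops to a single bond, and C7-C3 drops to a single bond. C1 and O6 end as an aldehyde group on C2, and C7 and C5 end as a vinyl group on C3. At the saddle point the reacting atoms form a ring of six atoms, in a chair.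

As drawn, from left to right, this step is a Claisen-type [3,3]-sigmatropic rearrangement of an allyl vinyl or allyl aryl ether, sulfide or amine.

How high is the barrier of this step, and in what kind of energy, and from what zero, is it counted? Unless something else is named, an energy here is an electronic energy at ωB97M-V/def2-TZVP on geometries from B3LYP-D3(BJ)/def2-SVP in the gas phase, and a barrier is counted from the reactant at its lowest located minimum. For this step the calculation finds a barrier of 30.1 kcal/mol in electronic energy above the reactant at its lowest located minimum at ωB97M-V/def2-TZVP//B3LYP-D3(BJ)/def2-SVP in the gas phase.

From where else can the count begin? The reactant end of the path is a starting point of its own, and the climb from there comes to a barrier of 30.1 kcal/mol in electronic energy above the minimum at the reactant end of the path at ωB97M-V/def2-TZVP//B3LYP-D3(BJ)/def2-SVP in the gas phase.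

What do other levels make of the same geometries? The barrier in electronic energy above the reactant at its lowest located minimum in the gas phase, always with the saddle point and the minima on both sides as optimised at B3LYP-D3(BJ)/def2-SVP, comes to 23.5 kcal/mol at B3LYP-D3(BJ)/def2-SVP, 22.0 kcal/mol at B3LYP-D3(BJ)/6-31G(d), 27.3 kcal/mol at PBE0-D3(BJ)/def2-SVP, 26.7 kcal/mol at PBE0-D3(BJ)/def2-TZVP and 30.1 kcal/mol at ωB97M-V/def2-TZVP.

How does each of these stand against the level that produced the geometries? In the first comparison, from B3LYP-D3(BJ)/def2-SVP to B3LYP-D3(BJ)/6-31G(d)//B3LYP-D3(BJ)/def2-SVP the barrier, counted from the reactant at its lowest located minimum, falls by 1.5 kcal/mol; both barriers are in electronic energy in the gas phase. In the second, from B3LYP-D3(BJ)/def2-SVP to PBE0-D3(BJ)/def2-SVP//B3LYP-D3(BJ)/def2-SVP the barrier, counted from the reactant at its lowest located minimum, rises by 3.8 kcal/mol; both barriers are in electronic energy in the gas phase. In the third, from B3LYP-D3(BJ)/def2-SVP to PBE0-D3(BJ)/def2-TZVP//B3LYP-D3(BJ)/def2-SVP the barrier, counted from the reactant at its lowest located minimum, rises by 3.2 kcal/mol; both barriers are in electronic energy in the gas phase.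

Does a surrounding continuum move the barrier? Two solvents appear, each treated by two models. For the first solvent, at B3LYP-D3(BJ)/def2-SVP, in electronic energy, a conductor-like polarizable continuum model of acetonitrile in place of the gas phase moves the barrier, counted from the reactant at its lowest located minimum, by 0.7 kcal/mol, which counts as about the same. With its second model, at B3LYP-D3(BJ)/def2-SVP, in electronic energy, the SMD (solvation model based on density) continuum model of acetonitrile in place of the gas phase moves the barrier, counted from the reactant at its lowest located minimum, by 0.2 kcal/mol, which counts as about the same. For the other solvent, at B3LYP-D3(BJ)/def2-SVP, in electronic energy, a conductor-like polarizable continuum model of toluene in place of the gas phase moves the barrier, counted from the reactant at its lowest located minimum, by 0.3 kcal/mol, which counts as about the same. With its second model, at B3LYP-D3(BJ)/def2-SVP, in electronic energy, the SMD (solvation model based on density) continuum model of toluene in place of the gas phase moves the barrier, counted from the reactant at its lowest located minimum, by 0.6 kcal/mol, which counts as about the same.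

Where does the step lead? It ends at `[CH2:5]=[CH:7][C@@H:3](C)[C@H:2]([CH:1]=[O:6])c1ccc(Br)cc1`, with C2 and C3 both drawn with a defined configuration. The step has a reaction energy of -8.9 kcal/mol in electronic energy between the minima at the two ends of the path at B3LYP-D3(BJ)/def2-SVP in the gas phase. The step also has a reaction energy of -12.3 kcal/mol in electronic energy between the minima at the two ends of the path at ωB97M-V/def2-TZVP//B3LYP-D3(BJ)/def2-SVP in the gas phase.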